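`CCC(=O)c1cccc[c:8]1[O:4]/[C:6](C)=[N:5]/C>>CCC(=O)c1cccc[c:8]1[N:5](C)[C:6](C)=[O:4]`

`CCc1cccc[c:8]1[O:4]/[C:6](C)=[N:5]/C>>CCc1cccc[c:8]1[N:5](C)[C:6](C)=[O:4]`

The pair shown is made of two reactions of a single class: from left to right as drawn, a Chapman rearrangement each time.

Shared by both reactions: a benzene ring, with C8 as the ring carbon that carries the reacting atoms, and a unit of O4, C6 and N5 with one methyl on C6 and one methyl on N5. Left-hand side of each reaction: an aryl imidate, with the ring attached through O4 to C6, and N5 at the far end of that unit. Right-hand side of each: an amide, with the ring attached directly to N5, and O4 now the carbonyl oxygen on C6.

Bond changes, the same for the propanoyl member and the ethyl member: C8-N5 forms and C8-O4 breaks. O4-C6 rises to a double bond and C6-N5 drops to a single bond.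

The changed group: the propanoyl member has a propanoyl group on the ring, attached through its carbonyl carbon, which also bears an oxygen and a two-carbon chain. The ethyl member has an ethyl group in that position, attached through a methylene carbon. In each member the group stands on the ring carbon directly bonded to C8, which places it next to an atom whose bonds change. Its neighbour C8 bears O4 on the left-hand side and N5 on the right-hand side.

A reaction energy is, for both members, the difference between the reactant and the product, each at its lowest located minimum, left-hand side subtracted from right-hand side; which member has the lower, that is the more negative, reaction energy is said only for differences above 1.0 kcal/mol; the four numbers rest on the structures optimised at B3LYP-D3(BJ)/def2-SVP, on which the harmonic frequencies are computed at the same level; the four reaction energies are computed at B3LYP-D3(BJ)/def2-SVP for the gas phase; the zero-point-corrected energy of a molecule is its electronic energy together with what its harmonic vibrations hold at absolute zero. The propanoyl member's reaction energy in electronic energy amounts to -19.5 kcal/mol, the ethyl member's to -20.6 kcal/mol: a difference of 1.1 kcal/mol, and the ethyl member lies lower. The reaction energies in the zero-point-corrected energy are -18.8 kcal/mol (the propanoyl member) and -20.0 kcal/mol (the ethyl member): the ethyl member is lower in reaction energy by 1.2 kcal/mol. Subtracting the propanoyl member's reaction energy from the ethyl member's gives the energy of a formal exchange: the ethyl member's reaction forwards, the propanoyl member's backwards. As the kind of energy changes, the propanoyl member's reaction energy shifts by +0.7 kcal/mol, the ethyl member's by +0.6 kcal/mol; the difference was -1.1 kcal/mol and becomes -1.2 kcal/mol: a change of 0.1 kcal/mol. Within the class (178 counted pairs from 132 reactions), the median sizes are 0.6 kcal/mol for the shift of a reaction energy and 0.1 kcal/mol for the change of a difference; in eight pairs out of ten the change stays at 0.2 kcal/mol or less; of 67 pairs with a lower member in electronic energy, that member is still the lower in the zero-point-corrected energy in 63, the other one in none, and the call is too close in 4; that count includes this pair. Given a further pair from this class, the difference in electronic energy is kept as the estimate in the zero-point-corrected energy, with 0.2 kcal/mol either way covering eight cases out of ten; in 63 of the 67 ranked pairs the lower member stays the same; one reaction energy alone shifts by 0.6 kcal/mol in the median, at least double the 0.1 kcal/mol of a difference; whether the harmonic treatment is right in itself, these counts do not say. Held against that rule, this pair's difference changes by 0.1 kcal/mol, within the rule's 0.2 kcal/mol; the ranking is the same both times: the ethyl member lies lower in electronic energy and in the zero-point-corrected energy.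

How often such an estimate holds was counted on some computed cases of the class; for further cases it may hold less often.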